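Notes to self. Start at the reacting atoms. In `O=[S:10]1(=O)[CH2:1][CH:5]=[CH:2][CH:7]=[C:3](c2cccc(Cl)c2)[CH2:8]1` the sulfonyl sulfur S10 carries two oxo oxygens and is held by single bonds to two methylene carbons, C1 and C8. C8 stands next to C3, the alkene carbon that bears the meta-chlorophenyl group; C1 stands next to C5, an alkene carbon with a hydrogen as its one substituent. The product side is two molecules: `O=[S:10]=O`, and `Clc1cccc([C:3](/[CH:7]=[CH:2]\[CH:5]=[CH2:1])=[CH2:8])c1`, an open chain of six carbons with the aryl group on C3. As drawn, from left to right, this step is a cheletropic loss of sulfur dioxide from a 2,7-dihydrothiepine 1,1-dioxide to a hexa-1,3,5-triene whose middle double bond is cis along the chain.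

The reactant ring is seven-membered: S10 and six carbons. Two bonds break, C1-S10 and C8-S10, and S10 departs with its two oxygens and has no bond to carbon on the product side. No bond forms between atoms that were apart in the reactant; what is new in the chain lies between carbons already joined. C1-C5 rises to a double bond, and C2-C7 and C3-C8 each rise to a double bond as well. C5-C2 drops to a single bond, and C7-C3 drops to a single bond too. C1 becomes the unsubstituted methylene end of the chain, and C8 becomes the methylene end on the aryl-bearing carbon. Across C2-C7 the drawing puts C3 and C5 on the same side.

Everything here is at B3LYP-D3(BJ)/def2-SVP in the gas phase, the geometries and harmonic frequencies too; throughout this class one molecule becomes two; the two reaction energies told here are taken between the separate, relaxed molecules of the two sides, as the product side's energy less the reactant side's; 298.15 K, every species an ideal gas at 1 atm. This step's reaction energy: 17.1 kcal/mol in electronic energy, -1.3 kcal/mol in free energy; the correction is -18.4 kcal/mol. The entropy term alone comes to -15.6 kcal/mol: two molecules move and turn freely where one did, and what was vibration is now free motion; beside the entropy term stands -2.8 kcal/mol of zero-point energy and thermal enthalpy. Over 8,144 computed steps of every class in which one molecule becomes two (up to 24 non-hydrogen atoms), the correction has a median of -15.1 kcal/mol, and four in five lie between -17.1 kcal/mol and -13.3 kcal/mol; so a step of no known class is estimated by its electronic reaction energy less 15.1 kcal/mol, with 2.0 kcal/mol as the margin. That margin comes from the steps counted, most of which lose a small molecule, and does not hold for every class: many steps that split a molecule take off about 18 kcal/mol. -18.0 kcal/mol is the median correction of 137 counted steps of this one class; four in five of them lie from -18.7 kcal/mol to -17.6 kcal/mol; this step lies inside that range. For a further step of the class: take 18.0 kcal/mol off its electronic reaction energy to obtain the one in free energy; margin 0.7 kcal/mol, that range's farthest reach from its median; both margins are on the correction between the two kinds of energy, neither on the level's own error. On this step the coarser rule gives 2.0 kcal/mol against -1.3 kcal/mol computed: 3.3 kcal/mol apart, outside the coarser rule's margin of 2.0 kcal/mol. With the class's median instead, 17.1 kcal/mol less 18.0 kcal/mol makes -0.9 kcal/mol, 0.4 kcal/mol away from the computed -1.3 kcal/mol, inside the class's margin of 0.7 kcal/mol; on this step the class's rule is the closer of the two. On the same geometries the more reliable ωB97M-V/def2-TZVP gives this step an electronic reaction energy of +23.4 kcal/mol. In free energy that makes +5.0 kcal/mol, which is uphill, not downhill.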